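The ring of atoms in which the bonds change belongs to the saddle point of the step `C[CH2:4][NH:8][CH:1](O)[CH3:9]>>C/[CH:4]=[NH+:8]/[CH-:1]O.[CH4:9]`, and five atoms make it up: C1, N8, C4, H4 and C9. A carbon-hydrogen bond forms, a carbon-carbon bond breaks, a carbon-hydrogen bond breaks and a carbon-nitrogen single bond becomes a double bond: this step and the other members of its class, steps that start from one molecule, taken from two public data sets and computed anew, share this pattern of bonds. Membership goes by the changing bonds and by which of them share an atom, not by what else the molecule bears; the largest member has 10 non-hydrogen atoms.

What is the molecule that starts the step? It is the open chain `C[CH2:4][NH:8][CH:1]([CH3:9])O`, neutral as drawn. N8 is a secondary amine nitrogen: it bears one hydrogen and joins C4 to C1. C4 is the methylene carbon of an ethyl group, and H4 is one of its two hydrogens. C1 bears a hydroxyl group, one hydrogen and the methyl carbon C9.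

Which bonds change between these atoms? H4 changes partner: C4-H4 breaks and C9-H4 forms. C1-C9 breaks, which parts the methyl carbon C9 from C1. C4-N8 rises to a double bond.

What comes out of the step? Two molecules stand on the product side. One of them, `[CH4:9]`, is methane, with the former H4 now on C9. The other, `C/[CH:4]=[NH+:8]/[CH-:1]O`, has a formal positive charge on N8, which is doubly bonded to C4, and a formal negative charge on C1. C4 now bears the methyl group and one hydrogen. C1 now bears the hydroxyl group and one hydrogen.

One level throughout, B3LYP-D3(BJ)/def2-SVP, geometries and harmonic frequencies included; 298.15 K, an ideal gas at 1 atm; in this class one molecule passes through the saddle point; each barrier is taken from the minimum at the reactant end of the path. Three terms lead from the electronic barrier to the free energy of activation: zero-point energy, thermal enthalpy, and minus the temperature times the entropy, each as a change. For this step the calculation gives 81.9 kcal/mol in electronic energy and 74.1 kcal/mol in free energy: its correction is -7.8 kcal/mol. -1.9 kcal/mol is the entropy term by itself: translation and nearly all rotation of the single molecule carry through to the saddle point unchanged. Over 69 counted steps of the class: a median correction of -6.3 kcal/mol, -7.3 kcal/mol to -4.1 kcal/mol for four in five; this step's correction lies under that range. An estimate for a further step of the class: its electronic barrier with 6.3 kcal/mol taken off, give or take 2.2 kcal/mol; at least four counted steps in five bear that out. For this step the median correction gives 75.6 kcal/mol, the computed barrier 74.1 kcal/mol: a gap of 1.5 kcal/mol, inside the margin; the margin is the longer of that range's two sides from the median, so a step beyond the end nearer the median can still lie inside it. On the same geometries the more reliable ωB97M-V/def2-TZVP gives this step an electronic barrier of 90.6 kcal/mol.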